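The bonds that have to be made and broken are read from the labels of the reaction as drawn: `COC(=O)c1ccc([C:4]2=[C:6](Cl)[C:2](=O)[C:1](=[O:9])[N:7]2C)cc1>>COC(=O)c1ccc(/[C:4]([C:6](Cl)=[C:2]=O)=[N:7]\C)cc1.[C-:1]#[O+:9]`. The step drawn here, read from left to right, is a loss of carbon monoxide from a pyrrole-2,3-dione to an imidoylketene. Two bonds break, N7-C1 and C1-C2, and both of them end at C1. The reactant is one molecule, `COC(=O)c1ccc([C:4]2=[C:6](Cl)[C:2](=O)[C:1](=[O:9])[N:7]2C)cc1`, with a five-membered ring that holds one nitrogen and four carbons. In this ring C1 is the carbonyl carbon of an amide, bonded to N7, and C2 is a ketone carbon, bonded to C1, so the two carbonyl groups stand side by side. The product side holds two molecules. One is carbon monoxide, `[C-:1]#[O+:9]`, made up of C1 and O9. C1-O9 is a double bond in the reactant and a triple bond in carbon monoxide, where the drawing places a formal negative charge on C1 and a formal positive charge on O9. The other product is the open-chain molecule `C/[N:7]=[C:4](/[C:6](Cl)=[C:2]=O)c1ccc(C(=O)OC)cc1`. In this molecule N7-C4 rises to a double bond, and C4 becomes an imine carbon. C6-C4 drops to a single bond. C2-C6 rises to a double bond, and the ketene unit runs from C6 through C2 to the oxygen on C2. A chlorine atom stands on C6. A methyl group stands on N7. C4 bears a benzene ring, which carries a methyl ester group at its para position. Throughout this class one molecule becomes two; each reaction energy is the difference between the separate, relaxed molecules of the two sides: what the product side has, less what the reactant side has; everything here is at B3LYP-D3(BJ)/def2-SVP in the gas phase, the geometries and harmonic frequencies too; 298.15 K, every species an ideal gas at 1 atm. This step's reaction energy is 46.5 kcal/mol in electronic energy and 29.8 kcal/mol in free energy: a correction of -16.7 kcal/mol. By itself the entropy term is -13.5 kcal/mol: each of the two products has translation and rotation of its own, where the one reactant had a single share; zero-point energy and thermal enthalpy make up the other -3.2 kcal/mol of the correction. For the 8,144 computed steps of whatever class in which one molecule becomes two, the largest with 24 non-hydrogen atoms, -15.1 kcal/mol is the median correction, and from -17.1 kcal/mol to -13.3 kcal/mol lie four in five; for a similar step of a class not counted here: take 15.1 kcal/mol off its electronic reaction energy; margin 2.0 kcal/mol. That margin comes from the steps counted, most of which lose a small molecule, and does not hold for every class: many steps that split a molecule take off about 18 kcal/mol. Set apart as this class, 226 counted steps show a median correction of -16.5 kcal/mol, with -17.0 kcal/mol to -15.8 kcal/mol for four in five; this step's own correction lies inside that range. For a further step of the class: take 16.5 kcal/mol off its electronic reaction energy to obtain the one in free energy; margin 0.7 kcal/mol (how far that range reaches from its median); what the margin covers is the correction's spread, not the error of a reaction energy. The coarser rule, worked on this step, gives 31.4 kcal/mol where the calculation has 29.8 kcal/mol: 1.6 kcal/mol apart, inside the coarser rule's margin of 2.0 kcal/mol. The class's rule, worked likewise: 46.5 kcal/mol less 16.5 kcal/mol gives 30.0 kcal/mol, 0.2 kcal/mol from the computed 29.8 kcal/mol, inside the class's margin of 0.7 kcal/mol; on this step the class's rule is the closer of the two. B3LYP-D3(BJ)/def2-SVP puts this step's electronic reaction energy too high: on the same geometries ωB97M-V/def2-TZVP gives +36.0 kcal/mol.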